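What does it cost to make this change: `Fc1cccc(/[CH:2]=[CH:5]/[CH2:6][Si:9](F)(F)F)c1>>Fc1cccc([C@@H:2]([CH:5]=[CH2:6])[Si:9](F)(F)F)c1`?

Start with the left side, as you would at the board. Si9, with its three fluorines, is bonded to C6, a methylene carbon. C6 is joined to C5, and a double bond joins C5 to C2. C2 carries the fluorinated benzene ring and one hydrogen.

Now look at the right side. Si9 is bonded to C2, and C2 now carries four different groups: the ring, a hydrogen, Si9 and C5. The double bond has moved to the far end of the chain. What has to happen? Si9-C2 forms and Si9-C6 breaks. C5-C2 drops to a single bond, and C6-C5 rises to a double bond.

The step drawn here, read from left to right, is a 1,3-silyl shift of an allylsilane.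

So what is still open? How long are the two bonds to silicon at the transition state, how far has each one come, and where do the charges go?

Take the lengths. The optimised saddle point has Si9-C2 at 2.19 Å and Si9-C6 at 2.22 Å at the transition state. For scale, compare Si9-C6 measuring 1.85 Å at the reactant end of the path and Si9-C2 measuring 1.86 Å at the product end of the path.

Now for bond orders and charges. The bond orders are of Wiberg's kind, in the IAO basis and the charges are IAO charges, at B3LYP-D3(BJ)/def2-SVP. The saddle point carries an Si9-C2 bond order of 0.33 at the transition state and an Si9-C6 bond order of 0.31. How far is that along each bond's change? Si9-C2 has made 39% of its change in bond order, and Si9-C6 has made 66% of its change in bond order. At the transition state, Si9-C2 is less advanced than Si9-C6.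

And the carbon chain between them? There you find a C6-C5 bond order of 1.31 at the transition state and a C5-C2 bond order of 1.22.

Where does this structure lie between reactant and product? On average the two forming and breaking bonds stand at 52% of their change in bond order, and the saddle point is central. How many stages are there? The path has a single stage, with a synchronicity of 0.74 at the transition state.

What about the charges at the two carbon ends? C6 goes from a charge of -0.58 e on C6 at the reactant end of the path to a charge of -0.44 e on C6 at the transition state. C2 goes from a charge of -0.14 e on C2 at the reactant end of the path to a charge of -0.30 e on C2 at the transition state. And silicon itself? You have a charge of 1.78 e on Si9 at the reactant end of the path and a charge of 1.78 e on Si9 at the transition state.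

Now you can return to the cost. For this part, unless the sentence names something else, read every energy as electronic energy at ωB97M-V/def2-TZVP on geometries from B3LYP-D3(BJ)/def2-SVP in the gas phase and every barrier as measured from the minimum at the reactant end of the path. The climb to the saddle point comes out as a barrier of 47.2 kcal/mol above the minimum at the reactant end of the path, in electronic energy at ωB97M-V/def2-TZVP//B3LYP-D3(BJ)/def2-SVP in the gas phase.

And where does the step end? The calculation closes it with a reaction energy that comes to 5.2 kcal/mol between the minima at the two ends of the path, in electronic energy at ωB97M-V/def2-TZVP//B3LYP-D3(BJ)/def2-SVP in the gas phase.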